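`c1(C#N)c(c[c:10]([n:3](-[c:2]2[c:5]([C:9](=O)[O:12]C)[cH:7]cc[cH:8]2)[c:11]1[NH2:4])=[O:6])-c1ccc(N(C)C)cc1`

A pyridone ring and a benzene ring make up the core of this molecule, and a single bond joins the ring nitrogen N3 of the first to C2 of the second: `c1(C#N)c(c[c:10]([n:3](-[c:2]2[c:5]([C:9](=O)[O:12]C)[cH:7]cc[cH:8]2)[c:11]1[NH2:4])=[O:6])-c1ccc(N(C)C)cc1`. Around the pyridone, N3 is bonded to C10 and C11; from C10 the ring runs through a carbon bearing hydrogen, then a carbon bearing a further benzene ring, then a carbon bearing a nitrile, and back to C11. That further benzene ring carries a dimethylamino group at the position opposite its link to the pyridone. In the benzene ring on nitrogen, C2 is bonded to C5 and C8, and C7 follows C5. A neural network potential named OrbMol v2 supplied the energies and coordinates. The bond N3-C2 serves as the axis here, and every bond of the molecule stays in place from start to end, where the drawing repeats itself. The motion is a rotation about the bond that joins two aromatic rings, through the plane. Next to the axis, C10 bears a carbonyl oxygen, C11 bears an amino group, C8 bears a hydrogen and C5 bears an acyl carbon. The acyl carbon C9 belongs to a methyl ester: it holds a carbonyl oxygen and is bonded to O12, which holds the methyl group. The amino group on C11 holds H4, H8 is the hydrogen on C8, and O6 is the oxygen on C10.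

The drawing leaves several matters open. Which edge of the pyridone meets which edge of the benzene ring on the way through? How far from a common plane do the rings stay at the saddle point? Which atoms come nearest on each edge? Does the axis bond change its length, and does the angle at C2 give way? Does the ester group stay still while the rings pass? What does the passage cost, and do the forms at start and end differ in energy?

At the saddle point C11 faces C8 and C10 faces C5. A second flat form, C11 beside C5, was left out. At the transition state the twist of one ring against the other comes to 12°; it is about 80° in the form it leaves and about 80° in the form it reaches. At the transition state the dihedral angle C11-N3-C2-C5 comes to 168°. On the edge where C11 faces C8, the closest contact at the saddle point is H4···H8 at 2.19 Å. Where C10 passes C5, the nearest approach is O6···C9 at 2.39 Å. The framework around the axis comes next. N3-C2 is 1.44 Å at all three points. The angle N3-C2-C8 reads 118° in the transition structure, against 118° in the form it leaves and 119° in the form it reaches. C9-C5 turns as well on the way. The potential stands in for ωB97M-V in def2-TZVPD. The energies of the path come last. Numbers mean gas-phase electronic energy, measured from the starting minimum. The molecule meets a barrier of 26.3 kcal/mol on this path. A single initial conformer lies behind the barrier. End minus start is 0.0 kcal/mol, too little to call one the lower.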